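Which bonds change in the step `COC(OC)c1ccc(-[c:8]2[n:1][n:9][n:3](C)[n:4]2)o1>>COC(OC)c1ccc([C:8]#[N+:4][N-:3]C)o1.[N:1]#[N:9]`, and how high is its barrier?

C8-N1 and N3-N9 are the two bonds that have to break, and no pair of atoms that stands apart in the reactant has to be joined. The step drawn here, read from left to right, is a loss of dinitrogen from a 2-substituted tetrazole to a nitrile imine.

The reactant, `COC(OC)c1ccc(-[c:8]2[n:1][n:9][n:3](C)[n:4]2)o1`, holds a five-membered ring of one carbon and four nitrogens, read round as C8, N1, N9, N3 and N4, with N4 bonded back to C8. It carries no formal charge on any atom. C8 lies between N1 and N4 and bears, outside the ring, a furan ring, joined through a furan carbon next to the furan oxygen. The other furan carbon next to that oxygen bears a dimethoxymethyl group: one carbon with one hydrogen and two methoxy groups. N3 lies between N9 and N4 and bears a methyl group. N1, N9 and N4 carry no substituent.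

C8-N1 breaks on one side of the pair N1 and N9, N3-N9 on the other, and that pair leaves the ring as dinitrogen, `[N:1]#[N:9]`, with N9-N1 drawn as a triple bond. One molecule gives two. The second product, `COC(OC)c1ccc([C:8]#[N+:4][N-:3]C)o1`, is an open chain on the furan ring: C8-N4 is drawn as a triple bond, N4 bears a formal positive charge, and N3, with its methyl group, bears a formal negative charge. This chain is neutral overall.

Measured from the reactant at its lowest located minimum, the two barriers share one level, B3LYP-D3(BJ)/def2-SVP, which also gave geometries and harmonic frequencies; the gas counts as ideal, 1 atm, 298.15 K; in this class one molecule passes through the saddle point. From electronic to Gibbs free energy a barrier adds three changes: zero-point energy, thermal enthalpy, and entropy times minus the temperature. In free energy the barrier of this step reads 38.6 kcal/mol, in electronic energy 43.5 kcal/mol: they differ by the correction, -4.9 kcal/mol. The entropy term alone comes to -1.8 kcal/mol: a single molecule keeps its translation and nearly all its rotation on the way to the saddle point. 274 of this class's steps give a median correction of -4.7 kcal/mol; their middle four fifths span -5.1 kcal/mol to -4.1 kcal/mol; the step told here lies inside that range. To estimate a further step of this class, take 4.7 kcal/mol off its electronic barrier and expect to be within 0.6 kcal/mol, as for at least four in five counted steps. Here: 43.5 kcal/mol less 4.7 kcal/mol leaves 38.8 kcal/mol, against 38.6 kcal/mol computed: 0.2 kcal/mol apart, inside the margin.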